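A: Read the two reactants as drawn. The first is `[H]/N=C/[O:6][CH2:1][C:3]#[CH:9]`, the second `C[O:6][CH2:1][C:3]#[CH:9]`. In both, O6 is bonded to the methylene carbon C1, C1 to C3, and C3 is triply bonded to the terminal carbon C9.

B: And the products?

A: `[H]/N=C/[O:6][CH:9]=[C:3]=[CH2:1]` and `C[O:6][CH:9]=[C:3]=[CH2:1]`. O6-C1 breaks, O6-C9 forms. The reacting atoms form a ring of four atoms at the saddle point.

B: Where does the one change sit?

A: Directly on O6, the atom that gives up one bond and takes on another. One member carries an iminomethyl group there, the other a methyl group. Nothing on the three carbons differs.

B: What would one say from the structures alone?

A: The forecaster pictured an oxygen bridging the two outer carbons and carrying extra negative charge. It reasoned that a methyl group would do nothing to take up that charge. The forecaster argued that the carbon-nitrogen double bond next to the oxygen would share the charge onto nitrogen and make the oxygen a better leaving group. It thought the oxygen would also be a somewhat weaker nucleophile, but it judged that the leaving-group effect would outweigh this. The forecaster expected the iminomethyl member to have the lower barrier, by a moderate margin.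

B: Conventions before any energy, please.

A: For the energies, what follows is electronic energy at ωB97X-D3/def2-TZVP in the gas phase wherever nothing else is named, with each barrier counted from the reactant as the data set optimised it. The energies at ωB97X-D3/def2-TZVP are those of the data set of Grambow, Pattanaik and Green; the set checked for each saddle point that the motion of the imaginary mode fits the bonds that change and reports no path followed down from any of them; bond orders, charges and any energy named at B3LYP-D3(BJ)/def2-SVP are ours, on the data set's geometries. On which member: the blind forecast that the iminomethyl (trans) member would have the lower barrier does not hold: the barrier in electronic energy at ωB97X-D3/def2-TZVP in the gas phase (above the reactant as the data set optimised it) for the methyl member, 67.7 kcal/mol, is lower than that for the iminomethyl (trans) member, 74.0 kcal/mol.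

B: And the size of the gap?

A: The blind forecast of 3.0 kcal/mol for the gap by which the iminomethyl (trans) member would lie below the other, both barriers taken in electronic energy at ωB97X-D3/def2-TZVP in the gas phase (above the reactant as the data set optimised it), came out 9.3 kcal/mol too large. Between the two members, the barrier in electronic energy at ωB97X-D3/def2-TZVP in the gas phase (above the reactant as the data set optimised it) of the iminomethyl (trans) member lies 6.3 kcal/mol above that of the methyl member.

B: The group stands on O6. I would ask about the breaking bond next.

A: For what a bond order means here, bond orders are Wiberg bond orders in the IAO basis, at B3LYP-D3(BJ)/def2-SVP on the data set's geometries. On O6-C1, the share of its change in bond order that O6-C1 has made at the transition state of the methyl member, 41%, is smaller than that at the transition state of the iminomethyl (trans) member, 49%. In length, O6-C1 at the transition state of the iminomethyl (trans) member, 1.85 Å, is longer than that bond at the transition state of the methyl member, 1.71 Å.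

B: Now the forming bond.

A: For O6-C9, the share of its change in bond order that O6-C9 has made at the transition state of the methyl member, 69%, is larger than that at the transition state of the iminomethyl (trans) member, 52%. As a distance, O6-C9 at the transition state of the iminomethyl (trans) member, 1.75 Å, is longer than that bond at the transition state of the methyl member, 1.57 Å.

B: How do the two bonds stand within the iminomethyl member?

A: At the transition state of the iminomethyl (trans) member, O6-C9 and O6-C1 are about equally far along. For the position of the saddle point, the transition state is central in both members.

B: What about the two product sides?

A: The computed result is that the reaction energy in electronic energy at ωB97X-D3/def2-TZVP in the gas phase (between the two sides as the data set optimised them) for the methyl member, -3.7 kcal/mol, is lower than that for the iminomethyl (trans) member, 2.7 kcal/mol.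

B: Back to the distance from O6 to C1. Which goes with which barrier?

A: In this pair the lower barrier in electronic energy at ωB97X-D3/def2-TZVP in the gas phase goes with the shorter O6-C1 distance at the transition state.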